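`C/[CH:8]=[CH:2]/[CH:5]=[CH:6]/C#N.C[CH:4]=[O:1]>>C[C@@H:8]1[CH:2]=[CH:5][C@H:6](C#N)[C@H:4](C)[O:1]1`

`C/[CH:8]=[CH:2]/[CH:5]=[CH:6]/Cl.C[CH:4]=[O:1]>>C[C@@H:8]1[CH:2]=[CH:5][C@H:6](Cl)[C@H:4](C)[O:1]1`

Taken from left to right as drawn, the one reaction is a hetero-Diels-Alder reaction of a diene with a heterodienophile and so is the other.

The one change: the cyano member has a cyano group on C6 where the chloro member has a chlorine atom. The rest of the drawing goes for both members alike. Left-hand side, two molecules: the open-chain diene, with its double bonds at C2-C8 and C6-C5, and the aldehyde, whose carbonyl is C4-O1. Right-hand side, one molecule: a six-membered ring of O1 and the five carbons C4, C6, C5, C2 and C8. The right-hand side has two bonds that the left-hand side lacks: C6-C4 forms and C8-O1 forms, and these two close the ring. C4-O1 drops to a single bond. C2-C8 drops to a single bond, and so does C6-C5. C5-C2 rises to a double bond, the one double bond in the ring. Note for later: the changed group stands directly on an atom whose bonds change, on each side. On the left-hand side C6 is an end carbon of the diene, double-bonded to C5. On the right-hand side C6 is a ring carbon, singly bonded to C5 and to C4.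

One definition serves both members: right-hand side less left-hand side, taken between the separate, relaxed molecules of the two sides; the four reaction energies are electronic energies, computed at B3LYP-D3(BJ)/def2-SVP; in the solvent model no structure is relaxed again: reactants and products stand as optimised in the gas phase; lower means more negative or less positive, and a lower member is named only where the two differ by more than 1.0 kcal/mol.

The cyano member has a reaction energy of -20.8 kcal/mol in the gas phase, the chloro member one of -26.5 kcal/mol; the chloro member's reaction energy is the lower of the two, by 5.7 kcal/mol.

In a conductor-like polarizable continuum model of acetonitrile the cyano member shows a reaction energy of -17.9 kcal/mol, the chloro member one of -24.8 kcal/mol: a difference of 6.9 kcal/mol, and the chloro member lies lower.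

The difference, the chloro member's reaction energy less the cyano member's, is itself a reaction energy: that of a formal exchange, the chloro member's reaction run forwards and the cyano member's run backwards.

On going from the gas phase to the conductor-like model of acetonitrile the reaction energy of the cyano member shifts by +2.9 kcal/mol, the one of the chloro member by +1.7 kcal/mol; that takes the difference from -5.7 kcal/mol to -6.9 kcal/mol: a change of 1.2 kcal/mol.

The count for this class covers 479 pairs built from 470 reactions: 0.6 kcal/mol is the median size of a difference's change, 2.1 kcal/mol that of a reaction energy's shift; in eight pairs out of ten the change is 1.3 kcal/mol or less; ranking is possible in the gas phase for 337 pairs: in the conductor-like model of acetonitrile the ranking comes out the same in 318, opposite in 1, too close to call in 18; this pair is part of that count.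

For one more pair from the class, take the difference in the conductor-like model of acetonitrile to be its value in the gas phase: within 1.3 kcal/mol of that value eight times out of ten; in 318 of the 337 ranked pairs the lower member stays the same; for a single reaction energy the median shift is 2.1 kcal/mol, two times the difference's 0.6 kcal/mol or more; the counts compare one setting with the other and give no verdict on the continuum model.

The rule, applied to this pair, misses by 1.2 kcal/mol, within the 1.3 kcal/mol allowed; the chloro member stays the lower member, in the gas phase and in the conductor-like model of acetonitrile.

How often such an estimate holds was counted on some computed cases of the class; for further cases it may hold less often.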